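`Cl[C:7]([CH:3]=[C:9]=[O:1])=[O:10].C[C:4](c1ccc([N+](=O)[O-])cc1)=[O:6]`

Let us start with what you can read off the drawing. One molecule carries a ketene unit: C9 is double-bonded to O1 and to C3. C3 bears one hydrogen and is joined to C7, and C7 carries a chlorine and is double-bonded to O10. The other molecule is a ketone: C4 is double-bonded to O6 and carries a methyl group and a para-nitrophenyl ring. Here is the step as drawn, with labels on the reacting atoms: `Cl[C:7]([CH:3]=[C:9]=[O:1])=[O:10].C[C:4](c1ccc([N+](=O)[O-])cc1)=[O:6]>>C[C@:4]1(c2ccc([N+](=O)[O-])cc2)[O:10][C:7](Cl)=[CH:3][C:9](=[O:1])[O:6]1`

The step drawn here, read from left to right, is a [4+2] cycloaddition of an alpha-oxoketene with a carbonyl compound to a 1,3-dioxin-4-one.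

Now count what the drawing asks of you. Two bonds form, O10-C4 and C9-O6. The product as drawn holds a six-membered ring. Follow that ring round and you pass C4, O10, C7, C3, C9 and O6. C4 now carries O6 and O10 beside its methyl group and its aryl ring. The chlorine stays on C7, and O1 is drawn as a carbonyl oxygen on C9. C7-C3 rises to a double bond. O10-C7 drops to a single bond, C3-C9 drops to a single bond, and C4-O6 drops to a single bond.

Now to the path itself. The level is B3LYP-D3(BJ)/def2-SVP in the gas phase and the energies are given in electronic energy, unless something else is named; a barrier is counted from the complex of the two partners. By bond order is meant the Wiberg bond order in the IAO basis.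

Keep your eye on the two new bonds, O10-C4 and C9-O6. In the calculation, at 1% of the stretch of the path in which the bonds change the electronic energy at B3LYP-D3(BJ)/def2-SVP in the gas phase is 5.7 kcal/mol above the complex of the two partners, with O10-C4 at 2.55 Å (bond order 0.02), C9-O6 at 2.40 Å (0.07).

How high is the climb? The calculation gives a barrier in electronic energy above the complex of the two partners at B3LYP-D3(BJ)/def2-SVP in the gas phase that comes to 9.1 kcal/mol. Beside it stands a barrier in electronic energy above the complex of the two partners at ωB97M-V/def2-TZVP//B3LYP-D3(BJ)/def2-SVP in the gas phase that comes to 11.6 kcal/mol.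

Where on the path does the transition state lie? The transition state lies at 52% of the stretch of the path in which the bonds change. Judged by how far the bond changes have come, the transition state is early.

And what do you see at O10-C4 and C9-O6 at that spot? At 52% of the stretch of the path in which the bonds change the electronic energy at B3LYP-D3(BJ)/def2-SVP in the gas phase is 9.1 kcal/mol above the complex of the two partners, with O10-C4 at 2.23 Å (bond order 0.14), C9-O6 at 1.76 Å (0.45).

Do these two bonds change together, or one after the other? Along the path O10-C4 lags behind C9-O6. C9-O6 is half changed at 54% of the stretch of the path in which the bonds change, and O10-C4 is half changed at 75% of that stretch. The path runs in one stage.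

Look once more at O10-C4 and at C9-O6, the two bonds that close the ring. At 100% of the stretch of the path in which the bonds change the electronic energy at B3LYP-D3(BJ)/def2-SVP in the gas phase is 4.4 kcal/mol below the complex of the two partners, with O10-C4 at 1.51 Å (bond order 0.81), C9-O6 at 1.40 Å (0.93).

At 100% of that stretch the path is not yet at its end: the energy there lies 4.5 kcal/mol above the minimum at the product end of the path. The step comes out with a reaction energy in electronic energy between the minima at the two ends of the path at B3LYP-D3(BJ)/def2-SVP in the gas phase that comes to -8.9 kcal/mol.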